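For the opening of a cyclic ester to an open chain, what barrier does the calculation give, how does this step stand among the steps of its class, and what allowance belongs to a next step of that class?

In `O=C1C[C:9](=O)[O:4][CH2:1]1>>O=C(C[CH:9]=O)[CH:1]=[O:4]`, C1 is a methylene carbon with the ring ketone carbon on one side and the ester oxygen O4 on the other, and C9 is the ester carbonyl carbon, bonded to O4 and to a second ring methylene carbon. In this step a carbon-hydrogen bond forms, a carbon-hydrogen bond breaks, a carbon-oxygen bond breaks and a carbon-oxygen single bond becomes a double bond; the steps of its class, steps that start from one molecule, taken from two public data sets and computed anew, all share this pattern of bonds between the same elements. The sorting looks at the changing bonds and at which of them share an atom, at nothing beyond in the molecule; the members hold up to 9 non-hydrogen atoms.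

The reactant `O=C1[CH2:1][O:4][C:9](=O)C1` is a cyclic ester whose ring holds five atoms. H1 is one of the two hydrogens on C1. The C1-H1 bond breaks and the C9-H1 bond forms, which carries H1 across to C9. The C9-O4 bond breaks, and this opens the ring. C1-O4 rises to a double bond. At the saddle point C1, H1, C9 and O4 form a ring of four atoms. The product `O=[CH:9]CC(=O)[CH:1]=[O:4]` is an open chain with two new aldehyde groups: C9 now bears the former H1 and its carbonyl oxygen, and C1 bears O4 and its remaining hydrogen.

Barriers from the minimum at the reactant end of the path, in electronic energy, in the gas phase, on geometries optimised at B3LYP-D3(BJ)/def2-SVP. At M06-2X/def2-TZVP this step's barrier is 89.6 kcal/mol, at ωB97M-V/def2-TZVP 86.8 kcal/mol: a move by -2.8 kcal/mol. Among the 64 steps of its class computed alike the median move is -2.3 kcal/mol; between -2.9 kcal/mol and -1.5 kcal/mol lie eight of ten: this step lies inside that span. For a next step computed alike expect the barrier at ωB97M-V/def2-TZVP within 0.8 kcal/mol of its barrier at M06-2X/def2-TZVP plus the class's median: it held in eight of ten or more of these steps. Taken as it is, this step's barrier at M06-2X/def2-TZVP misses the one at ωB97M-V/def2-TZVP by 2.8 kcal/mol; the class's median added gives a sum of 87.3 kcal/mol, 0.5 kcal/mol away: within the allowance. The 64 steps counted include this step.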